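Look at the drawn reaction, class: `[CH:3](=[CH:5]\C(N(CC(C)C)CC(C)C)=O)/C1=C(Cc2ccccc2)c2c(CC1)cccc2.[CH:2]1C[CH:8]=[CH:7][CH:6]=1>>c1cccc2C(=C([C@@H:3]3[C@H:2]4C[C@@H:8]([C@H:5]3C(=O)N(CC(C)C)CC(C)C)[CH:7]=[CH:6]4)CCc12)Cc1ccccc1`. On the left stands the substrate, whose alkene carbons are C5 and C3. C5 carries the diisobutylamide carbonyl, and C3 carries a ring alkene that also bears a benzyl group. Beside it stands the cyclopentadiene, with C2 and C8 as the ends of its diene. Which bonds must change? C3-C2 and C5-C8 form. C5-C3, C2-C6 and C7-C8 each drop to a single bond, and C6-C7 becomes double.

The drawing shows a Diels-Alder reaction.

Now suppose you had only these structures. How high would you put the barrier, and how long would you make the two forming bonds? The forecaster was given the structures, the bonds that change, the method and what was asked, and no number. It reasoned that the alkene would be only moderately activated, because the nitrogen lone pair would donate into the amide carbonyl. The forecaster thought the large vinyl group on C3 would obstruct the approach of the diene. It expected a further cost from losing that group's conjugation with the reacting double bond. The forecaster thought the diene very reactive, yet it reasoned that a barrier from the bound partners would be higher than one from separated partners. It expected dispersion to stabilise those bound partners well.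

What about the two forming bonds? The forecaster reasoned that the amide would polarise the alkene and make C3 the more electrophilic end. The forecaster thought the vinyl group on C3 would work against this and reduce the difference without reversing it. It expected C3-C2 to be the shorter bond at the saddle point and C5-C8 the longer one.

So what does the calculation say? The neural network potential OrbMol v2 gave both geometries and energies. The potential stands in for ωB97M-V with def2-TZVPD. A small network taught on similar steps at the potential's target DFT level corrected geometries and energies alike. The measure is gas-phase electronic energy, from the complex of the two partners.

How high is the step? The climb comes out as a 23.5 kcal/mol barrier. The blind guess of 23.0 kcal/mol for the barrier came out 0.5 kcal/mol too low. For the step as a whole, the calculation gives a -20.5 kcal/mol reaction energy, from start to end of the path. Only one starting arrangement and conformer of the partners was followed.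

Now look at the transition state itself. GFN2-xTB gave the Wiberg bond orders and the charges. The two forming bonds show a C3-C2 bond order of 0.34 at the transition state and a C5-C8 bond order of 0.31. Next come a C5-C3 bond order of 1.40 and a C2-C6 bond order of 1.44. Beside them stand a C6-C7 bond order of 1.41 and a C7-C8 bond order of 1.46.

What are the lengths? For scale, take the product, with C3-C2 at 1.57 Å at the end of the path and C5-C8 at 1.56 Å at the path's product end. The optimised transition state has C3-C2 of length 2.14 Å. The guess of 2.17 Å for C3-C2 turned out 0.03 Å too long. And the other forming bond? C5-C8 at the saddle point, 2.25 Å, is longer than C3-C2, 2.14 Å. The blind forecast of 2.31 Å for C5-C8 at the transition state ended up 0.06 Å too long. The carbonyl group on the alkene lies away from the diene (exo), and the other approach is not told here.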